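What happens to the bonds in the step `COC(=O)[CH:6]=[N+:7]=[N-:1].COC(=O)[C:9]#[N:2]>>COC(=O)[C@H:6]1[N:7]=[N:1][N:2]=[C:9]1C(=O)OC`, and how high is its barrier? The reacting carbon of each molecule carries a methyl ester group. In the diazo compound, methyl diazoacetate, the ester group stands on C6, which also bears one hydrogen and is doubly bonded to N7; N7 has a formal positive charge and is doubly bonded to the terminal N1, which has a formal negative charge. In the nitrile, methyl cyanoformate, the ester group stands on C9, which is triply bonded to N2. As drawn, from left to right, this step is a 1,3-dipolar cycloaddition of a diazo compound to a nitrile. C6-C9 forms and N1-N2 forms, two new bonds in the same step. C6-N7 drops to a single bond, and C9-N2 drops to a double bond. The product holds a new five-membered ring of C6, N7, N1, N2 and C9 and carries no formal charges. In that ring C6 is a stereocentre bearing its hydrogen and ester group, and C9 bears its ester group and a double bond to N2. On geometries from B3LYP-D3(BJ)/def2-SVP throughout: electronic energies in the gas phase, with barriers from the separated molecules. At B3LYP/def2-SVP this step's barrier is 22.5 kcal/mol, at B3LYP-D3(BJ)/def2-SVP 15.6 kcal/mol: a move by -6.9 kcal/mol. In its class, 55 steps computed alike, the same change comes to -6.8 kcal/mol in the median and to between -8.7 kcal/mol and -5.2 kcal/mol in eight of ten: this step lies inside that span. Add the class's median to a barrier at B3LYP/def2-SVP: in eight of ten or more of these steps the sum lay within 1.9 kcal/mol of the barrier at B3LYP-D3(BJ)/def2-SVP; on a next step of the class allow for as much. Taken as it is, this step's barrier at B3LYP/def2-SVP misses the one at B3LYP-D3(BJ)/def2-SVP by 6.9 kcal/mol; with the median added the sum reads 15.7 kcal/mol and misses by 0.1 kcal/mol: within the allowance. None of the 55 steps counted is this step.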